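`[CH2:3]=[N+:4]=[N-:8].FC(F)[C:2]#[CH:9]>>FC(F)[C:2]1=[CH:9][N:8]=[N:4][CH2:3]1`

`[CH2:3]=[N+:4]=[N-:8].c1coc([C:2]#[CH:9])n1>>c1coc([C:2]2=[CH:9][N:8]=[N:4][CH2:3]2)n1`

Taken from left to right as drawn, the one reaction is a 1,3-dipolar cycloaddition of a diazo compound to an alkyne and so is the other.

Same in the difluoromethyl member and the oxazol-2-yl member: the left-hand side holds the diazo compound, with C3 double-bonded to N4, a positive formal charge on N4 and a negative one on N8. Its partner in each member is an alkyne with the triple bond C2-C9 and a hydrogen on C9. The right-hand side of each member is one molecule with no formal charges, built on a ring of five atoms: C2, C9, N8, N4, C3, and back to C2. Two bonds are new on the right: C3-C2 and N8-C9. Gone from the left are the double bond C3-N4, which drops to a single bond, and the triple bond C2-C9, which is a double bond in the ring. The one changed group is the substituent on C2. The difluoromethyl member has a difluoromethyl group there, joined through its carbon. The oxazol-2-yl member has an oxazol-2-yl group, joined through the ring carbon between its oxygen and nitrogen. On both sides the group is bonded directly to C2, an atom whose bonds change.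

For both members the reaction energy is taken between the separate, relaxed molecules of the two sides, right-hand side less left-hand side; what is compared throughout is the reaction energy at B3LYP-D3(BJ)/def2-SVP in the gas phase; which member has the lower, that is the more negative, reaction energy is said only for differences above 1.0 kcal/mol; the same structures, optimised at B3LYP-D3(BJ)/def2-SVP, are used for both kinds of energy, and the harmonic frequencies come from that level; the conditions behind a free energy are an ideal gas at 1 atm for each molecule, and 298.15 K; both reactions join two molecules into one; the entropy lost with the free motion of two molecules enters only the free energy, with a plus sign.

Taken in electronic energy, the reaction energy is -58.7 kcal/mol in the difluoromethyl member's case and -60.2 kcal/mol in the oxazol-2-yl member's: a difference of 1.5 kcal/mol, and the oxazol-2-yl member lies lower.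

The difluoromethyl member has a reaction energy of -41.3 kcal/mol in free energy, the oxazol-2-yl member one of -42.5 kcal/mol, so that the oxazol-2-yl member lies 1.2 kcal/mol lower.

Run the oxazol-2-yl member's reaction forwards and the difluoromethyl member's backwards, on paper: the energy of that exchange is the oxazol-2-yl member's reaction energy less the difluoromethyl member's.

The difluoromethyl member's reaction energy shifts by +17.4 kcal/mol between electronic energy and free energy; the oxazol-2-yl member's shifts by +17.7 kcal/mol; with its sign, the difference is -1.5 kcal/mol before and -1.2 kcal/mol after the change, 0.3 kcal/mol apart.

From 315 reactions of this class 329 pairs were formed and counted: the median shift of a reaction energy is 17.5 kcal/mol in size, the median change of a difference 0.5 kcal/mol; eight in ten differences change by 1.3 kcal/mol or less; 261 pairs can be ranked in electronic energy, and in free energy the ranking is unchanged in 231, reversed in none and lost, as too close, in 30; this pair is part of that count.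

For one more pair from the class, the difference in free energy can be put equal to the one in electronic energy, a rule that is off by 1.3 kcal/mol or less eight times out of ten; of the 261 ranked pairs the ranking survives in 231; one reaction energy alone shifts by 17.5 kcal/mol in the median, at least double the 0.5 kcal/mol of a difference; the 1.3 kcal/mol reflects how the differences scatter, not how accurate the harmonic treatment is.

This pair's own difference changes by 0.3 kcal/mol between the two settings, within the rule's 1.3 kcal/mol; in electronic energy as in free energy, the lower reaction energy belongs to the oxazol-2-yl member.

How often such an estimate holds was counted on some computed cases of the class; for further cases it may hold less often.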